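`C[C:9](C)([N:6]=O)[CH2:7][CH3:3]`

Two methyl groups, a nitroso group and an ethyl group sit on C9 in the reaction `C[C:9](C)([N:6]=O)[CH2:7][CH3:3]>>C[C:9](C)=[CH2:7].O=[N:6][CH3:3]`. In this step, as in every member of its class, a carbon-nitrogen bond forms, a carbon-carbon bond breaks, a carbon-nitrogen bond breaks and a carbon-carbon single bond becomes a double bond; the members are steps that start from one molecule, all from two public data sets and recomputed here. For the class it counts which bonds change and which of them share an atom, nothing else in the molecule; no member has more than 10 non-hydrogen atoms. The reactant `[CH3:3][CH2:7][C:9](C)(C)[N:6]=O` is a single open-chain nitrosoalkane of five carbon atoms. Of the four groups on C9, the nitroso group is bonded through N6, which carries one oxygen through a double bond and no other substituent. The ethyl group is bonded through its methylene carbon C7, which bears two hydrogens, and ends in the methyl carbon C3, which bears three. C9 itself bears no hydrogen. The four reacting atoms are linked in one chain, N6, C9, C7, C3, and N6 and C3 share no bond in the reactant. At the saddle point these atoms form a ring of four atoms. C3-N6 forms as a new bond. C7-C3 breaks and C9-N6 breaks. C9-C7 rises to a double bond. Two molecules result. The alkene `[CH2:7]=[C:9](C)C` carries the new double bond, with C7 as its methylene end and C9 now free of nitrogen. The nitrosomethane `[CH3:3][N:6]=O` has N6 bonded to C3 in place of C9. Both barriers count from the minimum at the reactant end of the path, at B3LYP-D3(BJ)/def2-SVP in the gas phase, with geometries and harmonic frequencies of that level; in this class one molecule passes through the saddle point. At absolute zero the vibrations still hold energy, the zero-point energy; its change up to the saddle point corrects the electronic barrier. This step's barrier goes from 66.5 kcal/mol in electronic energy to 63.5 kcal/mol with zero-point energy: by -3.0 kcal/mol. In the 387 steps counted for this class the median correction is -2.6 kcal/mol, four in five from -3.4 kcal/mol to -1.6 kcal/mol; this step's correction lies inside that range. To estimate a further step of this class, take 2.6 kcal/mol off its electronic barrier and expect to be within 1.0 kcal/mol, as for at least four in five counted steps. Tried on this step: 66.5 kcal/mol with 2.6 kcal/mol taken off comes to 63.9 kcal/mol; the calculation gives 63.5 kcal/mol: 0.4 kcal/mol off, inside the margin.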